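`CN(C)C(=O)[C:3]#[C:4][CH2:5][O:1][CH:9]=[CH2:7]`

The bonds to be made and broken, C7-C3 and O1-C5, can be read off the reaction as drawn: `CN(C)C(=O)[C:3]#[C:4][CH2:5][O:1][CH:9]=[CH2:7]>>CN(C)C(=O)[C:3]([CH2:7][CH:9]=[O:1])=[C:4]=[CH2:5]`. The step drawn here, read from left to right, is a propargyl Claisen-type [3,3]-sigmatropic rearrangement to an allene.

The reactant is an open chain with no ring in it. At one end stands a dimethylamide group, its carbonyl carbon attached to C3 and two methyl groups on its nitrogen. C3 is joined by a triple bond to C4, and C4 carries the methylene carbon C5. C5 is bonded to the ether oxygen O1, and the other side of O1 is bonded to C9, a carbon with one hydrogen. C9 is joined by a double bond to C7, the terminal methylene carbon of the vinyl group. O1 is therefore a vinyl ether oxygen on one side and a propargylic ether oxygen on the other.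

C7-C3 forms and O1-C5 breaks. The other four bonds of the reacting atoms change order: C9-O1 rises to a double bond, C7-C9 drops to a single bond, C5-C4 rises to a double bond, and C4-C3 drops to a double bond. At the saddle point the reacting atoms C3, C4, C5, O1, C9 and C7 form a ring of six atoms.

In the product, C3 still bears the dimethylamide group and now also bears C7, a methylene carbon attached to the aldehyde carbon C9, with O1 as the aldehyde oxygen. C3, C4 and C5 make up the allene, with C5 as its methylene end.

Counted from the reactant at its lowest located minimum: electronic energies, gas phase, geometries from B3LYP-D3(BJ)/def2-SVP throughout. The barrier of this step: 29.0 kcal/mol at B3LYP-D3(BJ)/def2-SVP; 27.9 kcal/mol at B3LYP-D3(BJ)/def2-TZVP; the move, -1.1 kcal/mol. The 112 steps of its class computed alike show -1.1 kcal/mol in the median for that change, eight of ten between -1.8 kcal/mol and +0.3 kcal/mol: this step lies inside that span. The barrier at B3LYP-D3(BJ)/def2-SVP with the class's median added came within 1.4 kcal/mol of the barrier at B3LYP-D3(BJ)/def2-TZVP in eight of ten or more of these steps: allow for as much on a next step of the class. Held against this step: the sum, 27.9 kcal/mol, lies 0.0 kcal/mol from the barrier at B3LYP-D3(BJ)/def2-TZVP, 27.9 kcal/mol: inside the allowance.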